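Look at `C[C:5](C)=[CH:3]/[CH:8]=[CH:9]\N>>C[C:5]1(C)[CH:3]=[CH:8][C@@H:9]1N`: of the bonds C5-C9, C5-C3, C3-C8 and C9-C8, which have to be made and which broken? A class here gathers steps in which the same bonds change; in this step a carbon-carbon bond forms, a carbon-carbon single bond becomes a double bond and two carbon-carbon double bonds become single bonds; its fellow members are steps that start from one molecule, from a public data set, recomputed here. The class takes in which changing bonds share an atom and leaves out all else in a structure; in size the members go up to 10 non-hydrogen atoms.

What is the molecule on the left? It is an open-chain diene: one double bond joins C5 and C3, a second joins C8 and C9, and the single bond C3-C8 links them. What sits at the ends of that diene? C5 carries two methyl groups, and C9 carries one hydrogen and an amino group, drawn cis to C3 across the double bond between C8 and C9. C3 and C8 each carry one hydrogen. Now take the changes in turn. C5-C9 is the new bond, and it joins the two ends of the diene. C5-C3 drops to a single bond, C9-C8 drops to a single bond, and C3-C8 rises to a double bond. And what breaks? Nothing breaks outright: each of the other three bonds only changes its order. The product on the right is a cyclobutene, with a ring of four carbons and its double bond between C3 and C8. C5 now bears its two methyl groups on that ring, and C9 is a stereocentre with its hydrogen and amino group.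

On geometries from B3LYP-D3(BJ)/def2-SVP throughout: electronic energies in the gas phase, with barriers from the minimum at the reactant end of the path. From B3LYP-D3(BJ)/def2-SVP to ωB97M-V/def2-TZVP this step's barrier goes from 57.4 kcal/mol to 58.7 kcal/mol: by +1.3 kcal/mol. Eight of ten of the 388 steps of its class computed alike show a move between -0.1 kcal/mol and +2.5 kcal/mol, with a median of +1.2 kcal/mol: this step lies inside that span. Here the allowance outweighs the class's median move, +1.2 kcal/mol; take the barrier at B3LYP-D3(BJ)/def2-SVP of a next step computed alike and add the median of its class; the barrier at ωB97M-V/def2-TZVP should lie within 1.3 kcal/mol of that: in the class itself that held for eight of ten or more of the steps. With nothing added this step's barriers at B3LYP-D3(BJ)/def2-SVP and at ωB97M-V/def2-TZVP lie 1.3 kcal/mol apart; once the median is added the distance is 0.1 kcal/mol (the sum: 58.6 kcal/mol): within the allowance. This step is one of the 388 steps counted.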